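Look at the drawing with me: `CS[c:4]1o[cH:5][cH:1][cH:6]1.C=CC(=O)[CH:8]=[CH2:9]>>C=CC(=O)[C@H:8]1[C@@H:5]2O[C@@:4](SC)([CH:6]=[CH:1]2)[CH2:9]1`. What sits on the reacting atoms? In the furan, C4 carries the methylthio group and the ring oxygen, and C5 carries a hydrogen and that same oxygen. In the other molecule, C8 carries the carbonyl group, the carbonyl carbon in turn carries a second vinyl group, and C9 is a methylene end.

What has to change? Two bonds form, C4-C9 and C5-C8. C4-C6 and C1-C5 each drop to a single bond, C9-C8 drops to a single bond, and C6-C1 rises to a double bond. As drawn, from left to right, this step is a Diels-Alder reaction.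

Where does the geometry come from? The saddle point and the minima on both sides were optimised at B3LYP-D3(BJ)/def2-SVP. At that saddle point the reacting atoms form a ring of six atoms, and the structure is endo, with the carbonyl group s-cis to the reacting C8-C9 double bond. Every other level you meet today is a single point on those structures. Two questions are open for you: how high is the barrier at each level, and how far does the number differ from one level to another?

Here the level is B3LYP-D3(BJ)/def2-SVP in the gas phase, energies are told in electronic energy and a barrier is measured from the separated molecules, save where something else is named. Start with the geometry's own level. The calculation gives a 12.5 kcal/mol barrier in electronic energy above the separated molecules at B3LYP-D3(BJ)/def2-SVP in the gas phase. For the step as a whole you get a reaction energy of -10.6 kcal/mol in electronic energy between the separate, relaxed molecules of the two sides at B3LYP-D3(BJ)/def2-SVP in the gas phase.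

Now change the level. What does M06-2X/6-311+G(d,p) say? That single point yields a 14.2 kcal/mol barrier in electronic energy above the separated molecules at M06-2X/6-311+G(d,p)//B3LYP-D3(BJ)/def2-SVP in the gas phase. The two ends of the step stand at a reaction energy of -15.2 kcal/mol in electronic energy between the separate, relaxed molecules of the two sides at M06-2X/6-311+G(d,p)//B3LYP-D3(BJ)/def2-SVP in the gas phase. From B3LYP-D3(BJ)/def2-SVP to M06-2X/6-311+G(d,p)//B3LYP-D3(BJ)/def2-SVP the barrier, counted from the separated molecules, rises by 1.7 kcal/mol; both barriers are in electronic energy in the gas phase.

Which numbers belong to ωB97X-D/6-311+G(d,p)? Here you find a 16.8 kcal/mol barrier in electronic energy above the separated molecules at ωB97X-D/6-311+G(d,p)//B3LYP-D3(BJ)/def2-SVP in the gas phase. For the two ends you find a reaction energy of -15.0 kcal/mol in electronic energy between the separate, relaxed molecules of the two sides at ωB97X-D/6-311+G(d,p)//B3LYP-D3(BJ)/def2-SVP in the gas phase. From B3LYP-D3(BJ)/def2-SVP to ωB97X-D/6-311+G(d,p)//B3LYP-D3(BJ)/def2-SVP the barrier, counted from the separated molecules, rises by 4.3 kcal/mol; both barriers are in electronic energy in the gas phase.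

Finally, change the basis set and take ωB97X-D/def2-TZVP. This single point yields a 19.0 kcal/mol barrier in electronic energy above the separated molecules at ωB97X-D/def2-TZVP//B3LYP-D3(BJ)/def2-SVP in the gas phase. The two ends stand at a reaction energy of -12.2 kcal/mol in electronic energy between the separate, relaxed molecules of the two sides at ωB97X-D/def2-TZVP//B3LYP-D3(BJ)/def2-SVP in the gas phase. From B3LYP-D3(BJ)/def2-SVP to ωB97X-D/def2-TZVP//B3LYP-D3(BJ)/def2-SVP the barrier, counted from the separated molecules, rises by 6.5 kcal/mol; both barriers are in electronic energy in the gas phase.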